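In the reaction `ClC(Cl)(Cl)[C:2]([O:4][C@H:8](C1CCC1)[CH:5]=[CH2:7])=[NH:6]>>ClC(Cl)(Cl)[C:2](=[O:4])[NH:6][CH2:7]/[CH:5]=[CH:8]/C1CCC1`, C2 carries the trichloromethyl group and is bound to O4 and N6. C8 carries O4, the cyclobutyl group and C5, and C5 is doubly bound to the end carbon C7.

The step drawn here, read from left to right, is a [3,3]-sigmatropic rearrangement of an allylic imidate to an amide (the Overman type).

Which bonds change? N6-C7 forms and O4-C8 breaks. C2-O4 rises to a double bond and C8-C5 rises to a double bond, while N6-C2 drops to a single bond and C5-C7 drops to a single bond. The reacting atoms form a ring of six atoms at the transition state, in the chair shape.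

How high should the climb be, judged from the structures alone? The forecaster reasoned that the trichloromethyl group would pull electron density away from C2. It reasoned that this pull would weaken the bond that must break and lower the barrier. The imidate nitrogen should be a good nucleophilic terminus. The cyclobutyl group was thought to stabilise developing positive character at C8 slightly.

And the end of the path? The forecaster expected the amide arrangement to be more stable than the imidate arrangement. It reasoned that the alkene going from terminal to internal would add further stabilisation. The step should therefore run clearly downhill.

The height of the saddle point is the next question. Unless something else is named, barriers are counted from the reactant at its lowest located minimum and given in electronic energy, in the gas phase, at ωB97M-V/def2-TZVP//B3LYP-D3(BJ)/def2-SVP. The saddle point stands at a barrier of 33.6 kcal/mol at ωB97M-V/def2-TZVP//B3LYP-D3(BJ)/def2-SVP in the gas phase, in electronic energy, above the reactant at its lowest located minimum. As to that height, the blind forecast of 28.0 kcal/mol for the barrier in electronic energy above the reactant at its lowest located minimum at ωB97M-V/def2-TZVP//B3LYP-D3(BJ)/def2-SVP in the gas phase lies 5.6 kcal/mol under the calculated value.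

What does the height become in other kinds of energy? With zero-point energy the step has a barrier of 32.4 kcal/mol at ωB97M-V/def2-TZVP//B3LYP-D3(BJ)/def2-SVP in the gas phase, in electronic energy with zero-point energy, above the reactant at its lowest located minimum. The enthalpy of activation is the heat content of the transition state minus that of the reactant: the electronic energy plus the zero-point and thermal terms, at constant pressure. In enthalpy the step shows a barrier of 32.0 kcal/mol at ωB97M-V/def2-TZVP//B3LYP-D3(BJ)/def2-SVP in the gas phase, in enthalpy, above the reactant at its lowest located minimum. In free energy the calculation holds a barrier of 33.6 kcal/mol at ωB97M-V/def2-TZVP//B3LYP-D3(BJ)/def2-SVP in the gas phase, in free energy (harmonic, 1 atm), above the reactant at its lowest located minimum. Going from electronic energy to free energy (harmonic, 1 atm) at B3LYP-D3(BJ)/def2-SVP in the gas phase moves the barrier, counted from the reactant at its lowest located minimum, by 0.0 kcal/mol: the two values count as about the same. The treatment of the low modes brings a barrier of 33.1 kcal/mol at ωB97M-V/def2-TZVP//B3LYP-D3(BJ)/def2-SVP in the gas phase, in free energy (low modes after Grimme, 1 atm), above the reactant at its lowest located minimum. A change of standard state comes next, with a barrier of 33.6 kcal/mol at ωB97M-V/def2-TZVP//B3LYP-D3(BJ)/def2-SVP in the gas phase, in free energy (harmonic, 1 M), above the reactant at its lowest located minimum. The same change on the low-mode treatment brings a barrier of 33.1 kcal/mol at ωB97M-V/def2-TZVP//B3LYP-D3(BJ)/def2-SVP in the gas phase, in free energy (low modes after Grimme, 1 M), above the reactant at its lowest located minimum.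

Where does the step lead? The step ends on a reaction energy of -18.2 kcal/mol at B3LYP-D3(BJ)/def2-SVP in the gas phase, in electronic energy, between the minima at the two ends of the path. It also has a reaction energy of -15.5 kcal/mol at ωB97M-V/def2-TZVP//B3LYP-D3(BJ)/def2-SVP in the gas phase, in electronic energy, between the minima at the two ends of the path. It comes to a reaction energy of -15.8 kcal/mol at ωB97M-V/def2-TZVP//B3LYP-D3(BJ)/def2-SVP in the gas phase, in electronic energy, between the reactant and the product, each at its lowest located minimum. The blind forecast of -17.0 kcal/mol for the reaction energy in electronic energy between the reactant and the product, each at its lowest located minimum at ωB97M-V/def2-TZVP//B3LYP-D3(BJ)/def2-SVP in the gas phase lies 1.2 kcal/mol under the calculated value and counts as a hit.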